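`N#Cc1ccc([N:8]=[N+:1]=[N-:7])cc1.[CH2:9]=[CH2:4]`

Question: what does this step make of its two molecules, and which bonds change between which labelled atoms?

On the left, N8 of the azide `N#Cc1ccc([N:8]=[N+:1]=[N-:7])cc1` carries a benzene ring, and a cyano group stands on that ring para to N8; the carbons C9 and C4 of ethylene, `[CH2:9]=[CH2:4]`, carry two hydrogens each. On the right stands the product `N#Cc1ccc([N:8]2[N:1]=[N:7][CH2:4][CH2:9]2)cc1`. The step drawn here, read from left to right, is a 1,3-dipolar cycloaddition of an azide to an alkene.

The azide holds a chain of three nitrogens, N8, N1 and N7, with a formal plus charge on N1 and a formal minus charge on N7. In ethylene, a double bond joins C9 and C4. The product is a triazoline, a ring of five atoms made of three nitrogens and two carbons, and it has no formal charges. Two bonds are new on the product side: N8-C9 and N7-C4. No pair of atoms joined on the left comes apart on the right. C9-C4 drops to a single bond, and N8-N1 drops to a single bond. In the ring, C9 and C4 are methylene groups; N8, bonded to C9, carries the benzene ring, and N7, bonded to C4, has ring neighbours alone.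

Each reaction energy is taken between the separate, relaxed molecules of the two sides; both levels are run on one set of geometries, from B3LYP-D3(BJ)/def2-SVP; electronic energies in the gas phase are used throughout. This step's reaction energy reads -30.5 kcal/mol at B3LYP-D3(BJ)/def2-SVP and -32.4 kcal/mol at ωB97M-V/def2-TZVP; the shift is -1.9 kcal/mol. For this class (636 counted steps), the shift has a median of -2.8 kcal/mol, eight of ten from -3.9 kcal/mol to -1.6 kcal/mol; among those counted, this step lies inside that span. As to a further step of the class, the reaction energy at ωB97M-V/def2-TZVP is estimated as the one at B3LYP-D3(BJ)/def2-SVP less 2.8 kcal/mol; the margin is 1.2 kcal/mol, that span's farthest reach from its median; it is the shift's spread that the margin measures: how near either level comes to the true value is another matter. This step by the rule: -30.5 kcal/mol less 2.8 kcal/mol comes to -33.3 kcal/mol, against -32.4 kcal/mol at ωB97M-V/def2-TZVP; 0.9 kcal/mol apart, inside the margin.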